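Faced with `C/[N:5]=[N+:2](\C)[N-:3]C(=O)CC#N.FC(F)[C:7]#[CH:1]>>C[N:5]1[N:2](C)[N:3](C(=O)CC#N)[CH:1]=[C:7]1C(F)F`, the forecaster reasoned that the two ends of the nitrogen chain would differ. As drawn, from left to right, this step is a 1,3-dipolar cycloaddition of an azimine to an alkyne. Partner A is `C/[N:5]=[N+:2](\C)[N-:3]C(=O)CC#N`, which bears N2, N3 and N5, and partner B is `[CH:1]#[C:7]C(F)F`, which bears C1 and C7. In partner A the chain runs N5, N2, N3. N5 bears a methyl group and is doubly bonded to N2; N2 bears the second methyl group and the formal positive charge; N3 bears the formal negative charge and a cyanoacetyl group. In partner B the triple bond joins the terminal carbon C1, which bears hydrogen, to C7, which bears the difluoromethyl group. N5-C7 and N3-C1 form, and the product holds a ring of five atoms: N5, N2, N3, C1 and C7.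

The forecaster reasoned that the carbonyl group would draw electron density from N3 and still leave it the stronger nucleophile of the two ends. The forecaster argued that N5 would be the weaker nucleophile. The difluoromethyl group should withdraw electrons inductively and make C1 the more electrophilic carbon of the alkyne. Contact at N5-C7 should also bring the methyl group on N5 toward the difluoromethyl group. The forecaster expected N3-C1 to be the shorter contact at the transition state and N5-C7 the longer one. The forecaster reasoned that an alkyne should give a higher barrier than a comparable alkene, and that delocalisation over the nitrogen chain and the acyl group should stabilise the dipole. The activated alkyne and the stabilisation gained in the product should pull the other way. The forecaster concluded with one figure for the barrier above the weakly bound complex of the partners. The forecaster pictured an early transition state, with both forming distances well above their final values and the alkyne only slightly bent.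

The calculation locates a saddle point with a single imaginary frequency of 350i cm-1, and the path runs in one stage. Along that mode, N5-C7 makes up 43% of the stretching of the two forming bonds in the imaginary mode, and N3-C1 makes up 57% of the stretching of the two forming bonds in the imaginary mode. The optimised structure has N5-C7 at 2.19 Å at the transition state. The forecast of 2.30 Å for N5-C7 was 0.11 Å too long, which counts as a hit. At the other end of the dipole stands N3-C1 at 2.08 Å. The forecast of 2.05 Å for N3-C1 was 0.03 Å too short, which counts as a hit. The closed ring has N5-C7 at 1.41 Å at the product end of the path and N3-C1 at 1.43 Å.

Bond orders give a second measure of the same structure. The bond orders are of Wiberg's kind, in the IAO basis and the charges are IAO charges, at B3LYP-D3(BJ)/def2-SVP. The two new contacts appear as N5-C7 with a bond order of 0.33 at the transition state and N3-C1 with a bond order of 0.35. The other bonds of the ring appear as C7-C1 with a bond order of 2.45, N5-N2 with a bond order of 1.36 and N2-N3 with a bond order of 1.23. N5-C7 has covered 30% of the way to its product bond order, and N3-C1 has covered 34% of the way to its product bond order. The two forming bonds have made 32% of their change in bond order on average, and the structure has a synchronicity of 0.94 at the transition state. On where the saddle point lies, the blind forecast that the transition state would be early holds: the transition state is early.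

Energies come next. Unless something else is named, an energy here is an electronic energy at ωB97M-V/def2-TZVP on geometries from B3LYP-D3(BJ)/def2-SVP in the gas phase, and a barrier is counted from the complex of the two partners. The overall balance of the step comes out as a reaction energy of -51.1 kcal/mol in electronic energy between the minima at the two ends of the path at ωB97M-V/def2-TZVP//B3LYP-D3(BJ)/def2-SVP in the gas phase. The frontier orbitals and the charges of the two partners are the next matter. The gap from the HOMO of partner B to the LUMO of partner A at B3LYP-D3(BJ)/def2-SVP, 6.2 eV, is smaller than the gap from the HOMO of partner A to the LUMO of partner B at B3LYP-D3(BJ)/def2-SVP, 6.8 eV. Partner A has given up 0.03 e of charge at the transition state, and partner B has taken up 0.03 e of charge at the transition state. For the energy spent on reaching the saddle point, the 9.9 kcal/mol of electronic energy to distort partner A, the 10.7 kcal/mol of electronic energy to distort partner B and the electronic interaction energy of -18.1 kcal/mol between them add up to the barrier of 2.5 kcal/mol in electronic energy above the separated molecules at B3LYP-D3(BJ)/def2-SVP in the gas phase. For the step as a whole the calculation gives a barrier of 16.5 kcal/mol in electronic energy above the complex of the two partners at ωB97M-V/def2-TZVP//B3LYP-D3(BJ)/def2-SVP in the gas phase. The blind forecast of 17.0 kcal/mol for the barrier in electronic energy above the complex of the two partners at ωB97M-V/def2-TZVP//B3LYP-D3(BJ)/def2-SVP in the gas phase was 0.5 kcal/mol too high, which counts as a hit.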